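A forecaster given only the structures, the bonds that change, the level and the medium could see which atoms exchange places; it could see no number of the calculation. The reaction as drawn is `C[NH:4]C.C=[N:7][NH2:3]>>C=[N:7][N:4](C)C.[NH3:3]`. Here partner A is `C[NH:4]C`, which bears N4 and H4, and partner B is `C=[N:7][NH2:3]`, which bears N3 and N7. N7 carries a double bond to carbon and a single bond to N3, and N4 carries two methyl groups and H4. Four bonds change: H4-N3 and N4-N7 form, while N4-H4 and N3-N7 break. The methylene end stays on N7, and the second product is ammonia. The reacting atoms N4, H4, N3 and N7 form a ring of four atoms at the transition state.

The forecaster reasoned that the structures offered no carbonyl group and no charge to support a stepwise ionic route. The forecaster pictured a single cyclic transition state carrying the whole burden of the exchange. It reasoned that the hydrogen would have to cross a ring with poorly aligned orbitals. The doubly bonded N7 should resist the further contact. It argued that the nitrogen-nitrogen single bond of partner B was weak for a sigma bond. N3 should become a fair leaving group once H4 reached it, and that should help. The forecaster concluded that these effects would fix a single value for the barrier. The forecaster expected the products to lie near the reactants in energy, so the transition state should be central. The hydrogen should stand close to midway between N4 and N3, and the forming N4-N7 bond should still be long.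

The calculation begins with the saddle point itself. The optimised structure has a single imaginary frequency of 640i cm-1, and the path runs in one stage. Between the frontier orbitals of the two partners, the gap from the HOMO of partner A to the LUMO of partner B at B3LYP-D3(BJ)/def2-SVP, 6.1 eV, is smaller than the gap from the HOMO of partner B to the LUMO of partner A at B3LYP-D3(BJ)/def2-SVP, 7.8 eV.

Energies come next. What follows is electronic energy at ωB97M-V/def2-TZVP on geometries from B3LYP-D3(BJ)/def2-SVP in the gas phase wherever nothing else is named, with each barrier counted from the separated molecules. Overall the reaction has a -6.9 kcal/mol reaction energy in electronic energy between the separate, relaxed molecules of the two sides at ωB97M-V/def2-TZVP//B3LYP-D3(BJ)/def2-SVP in the gas phase. At this level the products lie lower, relative to the reactants, than the forecaster expected. The climb divides into the distortion of each partner and their interaction. The 4.2 kcal/mol of electronic energy to distort partner A, the 75.3 kcal/mol of electronic energy to distort partner B and the electronic interaction energy of -7.5 kcal/mol between them add up to the barrier of 72.0 kcal/mol in electronic energy above the separated molecules at B3LYP-D3(BJ)/def2-SVP in the gas phase. The height of the saddle point comes out as a barrier in electronic energy above the separated molecules at ωB97M-V/def2-TZVP//B3LYP-D3(BJ)/def2-SVP in the gas phase that comes to 80.2 kcal/mol. The blind forecast of 42.0 kcal/mol for the barrier in electronic energy above the separated molecules at ωB97M-V/def2-TZVP//B3LYP-D3(BJ)/def2-SVP in the gas phase was 38.2 kcal/mol too low.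

The geometry of the changing bonds comes next, beginning with the two that form. The new bond to hydrogen runs to an H4-N3 distance of 1.02 Å at the product end of the path; the saddle point carries an H4-N3 distance of 1.61 Å at the transition state. The forecast of 1.30 Å for H4-N3 was 0.31 Å too short. The new nitrogen-nitrogen bond runs to an N4-N7 distance of 1.35 Å at the product end of the path; the saddle point carries an N4-N7 distance of 1.71 Å at the transition state. The forecast of 1.95 Å for N4-N7 was 0.24 Å too long. The breaking bonds complete the geometry. They start from an N4-H4 distance of 1.02 Å at the reactant end of the path and an N3-N7 distance of 1.36 Å. At the saddle point they show an N4-H4 distance of 1.07 Å at the transition state and an N3-N7 distance of 1.99 Å.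

The electronic structure of the ring gives the remaining view. By bond order is meant the Wiberg bond order in the IAO basis, by charge the IAO charge, at B3LYP-D3(BJ)/def2-SVP. Across the partners, partner A has given up 0.50 e of charge at the transition state, and partner B has taken up 0.50 e of charge at the transition state. Among the forming bonds, the bond order of H4-N3 at the transition state, 0.21, is smaller than that of N4-N7, 0.69. Among the breaking bonds, the bond order of N4-H4 at the transition state, 0.69, is larger than that of N3-N7, 0.52. H4-N3 has made 20% of its change in bond order at the transition state, and N4-N7 has made 59% of its change in bond order. For the breaking bonds, N4-H4 has made 23% of its change in bond order, and N3-N7 has made 54% of its change in bond order. Along the path N4-H4 and H4-N3 change together, and along the path N4-N7 changes before N4-H4. On average the four forming and breaking bonds stand at 39% of their change in bond order at the transition state. The blind forecast that the transition state would be central does not hold: the transition state is early.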